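Which bonds have to be made and which broken, atom by atom, in `CC(C)(C)[C:4]#[N+:3][CH2-:9].C1CC1[C:8]#[CH:6]>>CC(C)(C)[C:4]1=[N:3][CH2:9][CH:6]=[C:8]1C1CC1`?

The step drawn here, read from left to right, is a 1,3-dipolar cycloaddition of a nitrile ylide to an alkyne.

Two bonds form, C4-C8 and C9-C6, and no bond breaks as drawn. C8-C6 is drawn as a triple bond on the left and as a double bond on the right.

What is the molecule on the left that supplies C4 and C9? The nitrile ylide `[CH2-:9][N+:3]#[C:4]C(C)(C)C` is a chain of C4, N3 and C9. A triple bond joins C4 to N3, N3 carries the positive formal charge, and C9, a methylene end, carries the negative one. A tert-butyl group stands on C4.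

What does its partner bring? The alkyne `[CH:6]#[C:8]C1CC1` is a terminal one: C6 carries a hydrogen, and C8 carries a cyclopropyl ring.

What stands on the right? The product `CC(C)(C)[C:4]1=[N:3][CH2:9][CH:6]=[C:8]1C1CC1` is a neutral molecule with a five-membered ring of C4, N3, C9, C6 and C8. A double bond joins C4 to N3, and C9 is a methylene group between N3 and C6. The tert-butyl carbon C4 and the cyclopropyl carbon C8 are neighbours in the ring.

The two levels differ in how the energy is computed, not in the structures: the geometries are those of B3LYP-D3(BJ)/def2-SVP; the comparison is of electronic energies in the gas phase; by reaction energy is meant the difference between the separate, relaxed molecules of the two sides.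

From B3LYP/def2-SVP to B3LYP-D3(BJ)/def2-SVP this step's reaction energy goes from -82.2 kcal/mol to -91.0 kcal/mol, a shift of -8.8 kcal/mol.

Among the 296 steps counted for this class, the median shift is -7.3 kcal/mol, with eight of ten between -9.4 kcal/mol and -5.8 kcal/mol; this step is among those counted and lies inside that span.

On a further step of the class, take 7.3 kcal/mol off its reaction energy at B3LYP/def2-SVP to estimate the one at B3LYP-D3(BJ)/def2-SVP, give or take 2.1 kcal/mol, that span's farthest reach from its median; the margin tells how well the one level can stand in for the other in this class, not how accurate either is.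

On this step: -82.2 kcal/mol less 7.3 kcal/mol gives -89.5 kcal/mol; the value computed at B3LYP-D3(BJ)/def2-SVP is -91.0 kcal/mol, a gap of 1.5 kcal/mol, inside the margin.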